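The forecaster could see the structures on both sides, the bonds that change, the level, the medium and the question asked. It could see no number of the calculation. The step as drawn is `O=[c:3]1[o:2][c:5](-c2c(F)c(F)c(F)c(F)c2F)[n:8][n:9]1C1CC1>>O=[C:3]=[O:2].Fc1c(F)c(F)c([C:5]#[N+:8][N-:9]C2CC2)c(F)c1F`. As drawn, from left to right, this step is a loss of carbon dioxide from a 1,3,4-oxadiazol-2(3H)-one to a nitrile imine.

The reactant is a five-membered ring. O2 sits between C3 and C5, and N8 and N9 complete the ring from C5 back to C3. C3 carries the exocyclic oxygen, C5 the pentafluorophenyl group and N9 the cyclopropyl group. Two ring bonds break, C5-O2 and N9-C3. C3 and O2 leave with the exocyclic oxygen as carbon dioxide, while C5, N8 and N9 stay linked as a chain.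

How far along the path should the transition state lie? The forecaster expected the fragmentation to be strongly uphill, because a nitrile imine would be a high-energy, reactive dipole. It reasoned that this endothermicity would push the transition state toward the product side. A late transition state was therefore expected, with both breaking bonds considerably stretched. The forecaster also guessed a value for the barrier.

And should the two bonds stretch evenly? The forecaster reasoned that cleaving C5-O2 would place positive charge on C5 beside N8, where it would be well stabilized. Negative charge would then sit on the carboxylate-like oxygen. Cleaving N9-C3 would instead put negative charge on a nitrogen next to a nitrogen, which should be less favorable. The forecaster concluded that C5-O2 would be the longer bond at the transition state, with N9-C3 lagging but already well broken.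

Now the energy of the step. Unless something else is named, barriers are counted from the reactant at its lowest located minimum and given in electronic energy, in the gas phase, at ωB97X-D/def2-SVP//B3LYP-D3(BJ)/def2-SVP. For the whole step the calculation returns a reaction energy that comes to 48.6 kcal/mol between the separate, relaxed molecules of the two sides, in electronic energy at ωB97X-D/def2-SVP//B3LYP-D3(BJ)/def2-SVP in the gas phase. Reaching the transition state means a barrier of 60.6 kcal/mol above the reactant at its lowest located minimum, in electronic energy at ωB97X-D/def2-SVP//B3LYP-D3(BJ)/def2-SVP in the gas phase. The blind forecast of 38.0 kcal/mol for the barrier in electronic energy above the reactant at its lowest located minimum at ωB97X-D/def2-SVP//B3LYP-D3(BJ)/def2-SVP in the gas phase came out 22.6 kcal/mol too low.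

Next come the two breaking bonds, one at a time. The path opens with C5-O2 at 1.36 Å at the reactant end of the path and goes on to C5-O2 at 2.40 Å at the transition state. The forecast of 2.10 Å for C5-O2 came out 0.30 Å too short. The other breaking bond runs from N9-C3 at 1.38 Å at the reactant end of the path to N9-C3 at 1.72 Å at the transition state. The forecast of 1.90 Å for N9-C3 came out 0.18 Å too long.

What remains is the bonding at the saddle point. The charges are IAO charges and the bond orders are of Wiberg's kind, in the IAO basis, at B3LYP-D3(BJ)/def2-SVP. The bond order of C5-O2 at the transition state, 0.13, is smaller than that of N9-C3, 0.55. The bonds that stay in the fragments show a bond order of 2.02 for C5-N8 at the transition state, a bond order of 1.61 for C3-O2 and a bond order of 1.39 for N8-N9. Along the path the bonds change in one stage, and along the path C5-O2 changes before N9-C3. C5-O2 has covered 87% of the way to its product bond order at the transition state, and N9-C3 has covered 52% of the way to its product bond order. The two breaking bonds have made 70% of their change in bond order on average. The blind forecast that the transition state would be late holds: the transition state is late. This step's reaction energy is better taken from ωB97M-V/def2-TZVP, which on the same geometries gives +46.2 kcal/mol.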